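`CC[S:6]([CH2:8][CH3:1])=[N:2]C(=O)c1cccc(F)c1`

In the reactant, sulfur S6 bears two ethyl groups and is drawn doubly bonded to nitrogen N2, and N2 carries a benzoyl group with a fluorine at the meta position of its aromatic ring: `CC[S:6]([CH2:8][CH3:1])=[N:2]C(=O)c1cccc(F)c1>>[CH2:1]=[CH2:8].CC[S:6][NH:2]C(=O)c1cccc(F)c1`. The step drawn here, read from left to right, is a syn elimination of a sulfilimine over five centres, the nitrogen taking the beta hydrogen, giving an alkene and a sulfenamide. The labels mark one of the two ethyl groups: C8 is the methylene carbon attached to S6, and C1 is the methyl carbon at the end of that chain, with H1 as one of its three hydrogens. At N2, the neighbours in the reactant are S6 and the carbonyl carbon of the benzoyl group. The product side holds two separate molecules. One is ethene, built from C1 and C8, with two hydrogens on each carbon. The other is the sulfenamide, in which S6 has two neighbours, an ethyl group and N2, while N2 has three, namely S6, the former H1 and the carbonyl carbon. One bond is new on the product side: H1-N2 forms. Two bonds are gone. H1 passes from C1 to N2, so H1-C1 breaks, and C8-S6 breaks as well, which detaches the two-carbon unit from sulfur. C1-C8, a single bond in the reactant, rises to a double bond in ethene. The link between sulfur and nitrogen is drawn double on the left and single on the right. By reaction energy is meant the difference between the separate, relaxed molecules of the two sides; the geometries come from B3LYP-D3(BJ)/def2-SVP and stay the same at both levels; electronic energies in the gas phase are used throughout. For this step the calculation gives a reaction energy of -3.2 kcal/mol at B3LYP/def2-SVP and of 2.6 kcal/mol at B3LYP-D3(BJ)/def2-SVP: the reaction energy shifts by +5.8 kcal/mol; the reaction energy's sign turns between the two levels. Within the class, over 95 counted steps, the shift has a median of +6.2 kcal/mol, eight of ten from +5.5 kcal/mol to +9.0 kcal/mol; among those counted, this step lies inside that span. As to a further step of the class, the estimate of the reaction energy at B3LYP-D3(BJ)/def2-SVP is the value at B3LYP/def2-SVP plus 6.2 kcal/mol, usually to within 2.8 kcal/mol (how far that span reaches from its median); the margin is on the shift between the two levels alone, not on how accurate either level is. For this step the rule yields -3.2 kcal/mol plus 6.2 kcal/mol, that is 3.0 kcal/mol, where B3LYP-D3(BJ)/def2-SVP gives 2.6 kcal/mol, a gap of 0.4 kcal/mol, inside the margin; the rule aside, 5.8 kcal/mol separates the value at B3LYP/def2-SVP from the value at B3LYP-D3(BJ)/def2-SVP.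

How often such an estimate holds was counted on some computed cases of the class; for further cases it may hold less often.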